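Question: in the step `COC(=O)[C:5]([C:2](C(C)=O)=[CH2:7])=[N+:6]=[N-:4]>>COC(=O)[C:5]1=[C:2](C(C)=O)[CH2:7][N:4]=[N:6]1`, which bonds change, and how high is the barrier?

The diazo carbon C5 bears the methyl ester group and is bonded through N6 to the terminal nitrogen N4; N6 carries the formal positive charge and N4 the formal negative charge. On its other side C5 is bonded to C2, a vinyl carbon that bears the acetyl group and is joined by a double bond to the methylene end C7. As drawn, from left to right, this step is a 1,5-electrocyclisation of a vinyldiazo compound to a 3H-pyrazole. The atoms C7, C2, C5, N6 and N4 form an open chain of five, with C7 and N4 at its two ends. C7-N4 forms and closes the chain. C7-C2 and C5-N6 drop to single bonds, and C2-C5 rises to a double bond. The product `COC(=O)[C:5]1=[C:2](C(C)=O)[CH2:7][N:4]=[N:6]1` has a new five-membered ring with two adjacent nitrogens. C7 now bears N4 as its new neighbour, and the formal charges on N6 and N4 are gone.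

Electronic energies in the gas phase, barriers from the reactant at its lowest located minimum; both levels on geometries from B3LYP-D3(BJ)/def2-SVP. Between M06-2X/def2-TZVP and ωB97M-V/def2-TZVP this step's barrier moves by -4.0 kcal/mol: from 35.6 kcal/mol to 31.6 kcal/mol. In its class, 65 steps computed alike, the same change comes to -3.4 kcal/mol in the median and to between -3.8 kcal/mol and -3.0 kcal/mol in eight of ten: this step lies under the lower end of that span. What to allow for on a next step of this class computed alike: 0.4 kcal/mol around the barrier at M06-2X/def2-TZVP with the class's median added, as in eight of ten or more of these steps. This step's own barriers, 35.6 kcal/mol at M06-2X/def2-TZVP and 31.6 kcal/mol at ωB97M-V/def2-TZVP, differ by 4.0 kcal/mol; with the median added the sum reads 32.2 kcal/mol and misses by 0.6 kcal/mol: outside the allowance. This step belongs to the 65 steps counted.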